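`CCC(=O)[N-:6][N+:9](C)=[CH2:4].COC[C:8]#[CH:7]>>CCC(=O)[N:6]1[N:9](C)[CH2:4][CH:7]=[C:8]1COC`

`CCC(=O)[N-:6][N+:9](C)=[CH2:4].CC[C:8]#[CH:7]>>CCC(=O)[N:6]1[N:9](C)[CH2:4][CH:7]=[C:8]1CC`

Read from left to right, both reactions drawn here are of one class: each is a 1,3-dipolar cycloaddition of an azomethine imine to an alkyne.

The single change between the two structures is the group on C8: the methoxymethyl member has a methoxymethyl group there, the ethyl member an ethyl group. Everything else in the drawings is shared. The azomethine imine is the same molecule in both: C4 is a methylene carbon double-bonded to N9, N9 carries a methyl group and a positive charge, and N6, joined to N9, carries a negative charge and a propanoyl group. The partner in each member is a terminal alkyne, with a hydrogen on C7 and the varied group on C8. In both members two bonds form: C4-C7 and N6-C8. C4-N9 drops to a single bond. C7-C8 is a triple bond in the alkyne and a double bond in the product. The varied group sits directly on C8, an atom that gains a new bond. Each product is a neutral five-membered ring with two neighbouring nitrogens and one carbon-carbon double bond. The ring nitrogens keep the propanoyl and methyl groups, and the ring carbon beside the propanoyl-bearing nitrogen holds the varied group.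

A gap is called only where it is larger than 1.0 kcal/mol; the numbers compared are barriers at B3LYP-D3(BJ)/def2-SVP in the gas phase; a barrier means, for both members, the height above the separated molecules; one set of geometries, from B3LYP-D3(BJ)/def2-SVP, serves both kinds of energy, and the harmonic frequencies come from there too; for the free energies every molecule counts as an ideal gas at 1 atm and 298.15 K; at the saddle point the two molecules move as one: of two molecules' translation and rotation only one molecule's is left, and the free energy counts that loss where the electronic energy does not. In electronic energy the barrier is 6.4 kcal/mol for the methoxymethyl member and 6.7 kcal/mol for the ethyl member; the gap, 0.3 kcal/mol, is too close to call. For the methoxymethyl member the barrier in free energy is 20.4 kcal/mol, for the ethyl member it is 22.0 kcal/mol: the two lie 1.6 kcal/mol apart, and the methoxymethyl member has the lower barrier. The change from electronic energy to free energy moves the methoxymethyl member's barrier by +14.0 kcal/mol and the ethyl member's by +15.3 kcal/mol; the gap, the ethyl member's barrier less the methoxymethyl member's, goes from +0.3 kcal/mol to +1.6 kcal/mol: a move of 1.3 kcal/mol. Taking the counted pairs of the class together, 99 pairs of 121 reactions, a single barrier moves by a median of 13.4 kcal/mol, the gap of a pair by a median of 0.6 kcal/mol, signs left aside; eight of ten gaps stay within 1.1 kcal/mol; the order that is called in electronic energy, in 71 pairs, stands in free energy in 62, is turned round in none and is too close to call in 9; this pair is one of those counted. Should a further pair of this class come up, carry the gap over from electronic energy to free energy unchanged and allow 1.1 kcal/mol, which covers eight cases of ten; a barrier by itself moves by 13.4 kcal/mol in the median, at least twice as far as a gap (0.6 kcal/mol); these numbers are on the change of the kind of energy alone, not on how true the harmonic treatment is. Here the gap moves by 1.3 kcal/mol, which is beyond the allowance of 1.1 kcal/mol; too close to call in electronic energy, the pair's order is called in free energy: the methoxymethyl member has the lower barrier.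

How often such an estimate holds was counted on some computed cases of the class; for further cases it may hold less often.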